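How high is the barrier of the step `C[CH:2]=[N+:5]=[N-:4].CC(C)C[C:3]#[CH:7]>>CC(C)C[C:3]1=[CH:7][C@@H:2](C)[N:5]=[N:4]1`, and which number is meant when "the barrier" is quoted?

The ring of atoms in which the bonds change has five members: C2, N5 and N4 from `C[CH:2]=[N+:5]=[N-:4]`, and C3 and C7 from `[CH:7]#[C:3]CC(C)C`. The terminal nitrogen N4 bears the formal negative charge and the central nitrogen N5 the formal positive charge, while C2 carries a methyl group and a hydrogen. C7 is the alkyne carbon with the hydrogen, and C3 carries the isobutyl group. Two bonds form, C2-C7 and N4-C3. C2-N5 drops to a single bond. C7-C3, a triple bond in the alkyne, drops to a double bond, and the formal charges on N4 and N5 are gone in the product. As drawn, from left to right, this step is a 1,3-dipolar cycloaddition of a diazo compound to an alkyne.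

How high does the saddle point stand above the separated molecules? How far does that figure move from one kind of energy to the next? And what energy lies at the end of the path?

The level is ωB97M-V/def2-TZVP//B3LYP-D3(BJ)/def2-SVP in the gas phase, the energies are given in electronic energy and a barrier is counted from the separated molecules, unless something else is named. In these terms the calculation arrives at a barrier that comes to 14.8 kcal/mol above the separated molecules, in electronic energy at ωB97M-V/def2-TZVP//B3LYP-D3(BJ)/def2-SVP in the gas phase.

Zero-point energy is the vibrational energy that a molecule keeps even in its lowest vibrational state. With that term included, the same saddle point stands at a barrier that comes to 15.9 kcal/mol above the separated molecules, in electronic energy with zero-point energy at ωB97M-V/def2-TZVP//B3LYP-D3(BJ)/def2-SVP in the gas phase. Enthalpy is the next kind of energy, and here the step has a barrier that comes to 15.3 kcal/mol above the separated molecules, in enthalpy at ωB97M-V/def2-TZVP//B3LYP-D3(BJ)/def2-SVP in the gas phase. The same question can be put at the level of the geometries. At B3LYP-D3(BJ)/def2-SVP in the gas phase, enthalpy in place of electronic energy moves the barrier, counted from the separated molecules, by 0.5 kcal/mol: the two values count as about the same.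

The saddle point then carries a barrier that comes to 27.9 kcal/mol above the separated molecules, in free energy (harmonic, 1 atm) at ωB97M-V/def2-TZVP//B3LYP-D3(BJ)/def2-SVP in the gas phase. At B3LYP-D3(BJ)/def2-SVP in the gas phase, free energy (harmonic, 1 atm) in place of electronic energy raises the barrier, counted from the separated molecules, by 13.1 kcal/mol. The treatment of the low modes is the following choice, and it brings a barrier that comes to 28.6 kcal/mol above the separated molecules, in free energy (low modes after Grimme, 1 atm) at ωB97M-V/def2-TZVP//B3LYP-D3(BJ)/def2-SVP in the gas phase. At B3LYP-D3(BJ)/def2-SVP in the gas phase, free energy (low modes after Grimme, 1 atm) in place of electronic energy raises the barrier, counted from the separated molecules, by 13.8 kcal/mol.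

The standard state is the final choice. With the other standard state the step has a barrier that comes to 26.0 kcal/mol above the separated molecules, in free energy (harmonic, 1 M) at ωB97M-V/def2-TZVP//B3LYP-D3(BJ)/def2-SVP in the gas phase. The treatment of the low modes in that standard state brings a barrier that comes to 26.7 kcal/mol above the separated molecules, in free energy (low modes after Grimme, 1 M) at ωB97M-V/def2-TZVP//B3LYP-D3(BJ)/def2-SVP in the gas phase.

What remains is where the step leads: the five-membered ring `CC(C)C[C:3]1=[CH:7][C@@H:2](C)[N:5]=[N:4]1`, in which C2 bears the methyl group and C3 the isobutyl group. The step shows a -50.6 kcal/mol reaction energy between the minima at the two ends of the path, in electronic energy at B3LYP-D3(BJ)/def2-SVP in the gas phase. It also shows a -55.1 kcal/mol reaction energy between the minima at the two ends of the path, in electronic energy at ωB97M-V/def2-TZVP//B3LYP-D3(BJ)/def2-SVP in the gas phase.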